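Question: how does the computed barrier for the loss of carbon dioxide from `[H]/N=[C:8](/C)[O:1][C:4]([NH2:6])=O` differ among the levels applied to its saddle point?

At the saddle point the reacting atoms C8, O1, C4 and N6 form a ring of four atoms, and every bond that changes lies in it. The labelled reaction is `[H]/N=[C:8](/C)[O:1][C:4](=O)[NH2:6]>>[H]/N=[C:8](/C)[NH2:6].O=[C:4]=[O:1]`. In the reactant `[H]/N=[C:8](/C)[O:1][C:4](=O)[NH2:6]`, O1 links the imine carbon C8 to the carbonyl carbon C4, and C4 carries the amino nitrogen N6. The nitrogen has to pass from C4 to C8. C8-N6 forms. C8-O1 breaks and C4-N6 breaks. C4-O1 rises to a double bond. What remains is `[H]/N=[C:8](/C)[NH2:6]`, with N6 now on C8, and `O=[C:4]=[O:1]`, built from C4, O1 and the oxygen that C4 already held.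

The saddle point and the minima on both sides of it were optimised once; each further level is a single point on those structures. For the energies, the level is B3LYP-D3(BJ)/def2-SVP in the gas phase and the energies are given in electronic energy, unless something else is named; a barrier is counted from the minimum at the reactant end of the path.

Two things are open. By how much does the barrier differ at each of the other levels from the value at the geometry's own level? And how high is it at each of them?

The shifts come before the barriers. The level nearest in name differs from the geometry's own only by the dispersion term: at B3LYP-D3(BJ)/def2-SVP, in electronic energy, the D3(BJ) dispersion term moves the barrier, counted from the minimum at the reactant end of the path, by 0.7 kcal/mol, which counts as about the same. Next in the sequence is a level with another name and another basis set: set against B3LYP-D3(BJ)/def2-SVP, M06-2X/def2-TZVP//B3LYP-D3(BJ)/def2-SVP raises the barrier, counted from the minimum at the reactant end of the path, by 3.9 kcal/mol, both in electronic energy in the gas phase. For the remaining level, set against B3LYP-D3(BJ)/def2-SVP, ωB97M-V/def2-TZVP//B3LYP-D3(BJ)/def2-SVP raises the barrier, counted from the minimum at the reactant end of the path, by 1.7 kcal/mol, both in electronic energy in the gas phase.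

Now the barriers themselves, for this one saddle point and in the same sequence: the barrier in electronic energy above the minimum at the reactant end of the path in the gas phase, always with the saddle point and the minima on both sides as optimised at B3LYP-D3(BJ)/def2-SVP, comes to 43.5 kcal/mol at B3LYP-D3(BJ)/def2-SVP, 44.1 kcal/mol at B3LYP/def2-SVP, 47.4 kcal/mol at M06-2X/def2-TZVP and 45.2 kcal/mol at ωB97M-V/def2-TZVP.

The reaction energies belong to the two minima at the ends of the path. The geometry's own level yields a reaction energy of -12.1 kcal/mol in electronic energy between the minima at the two ends of the path at B3LYP-D3(BJ)/def2-SVP in the gas phase. Leaving the dispersion term out, the computation returns a reaction energy of -12.4 kcal/mol in electronic energy between the minima at the two ends of the path at B3LYP/def2-SVP//B3LYP-D3(BJ)/def2-SVP in the gas phase. The third level has a reaction energy of -12.7 kcal/mol in electronic energy between the minima at the two ends of the path at M06-2X/def2-TZVP//B3LYP-D3(BJ)/def2-SVP in the gas phase. The fourth arrives at a reaction energy of -13.4 kcal/mol in electronic energy between the minima at the two ends of the path at ωB97M-V/def2-TZVP//B3LYP-D3(BJ)/def2-SVP in the gas phase.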